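What happens at the saddle point of `C[CH2:5][C:2]#N.N[NH2:7]>>C[CH3:5].N#[C:2][NH:7]N`, and how close can somebody come to it from the structures alone?

Let us begin with what the forecaster could see, and what not. It had the two structures, the list of bonds that change, the level, the medium and the question, and it had no number of the calculation. Partner A is `N[NH2:7]`, which bears N7 and H7, and partner B is `C[CH2:5][C:2]#N`, which bears C2 and C5. Read the drawing slowly. In partner B, C5 is a methylene carbon joined to the nitrile carbon C2, and a methyl group stands on C5. In partner A, N7 carries H7 and the second nitrogen. Four bonds change: C5-H7 and C2-N7 form, while N7-H7 and C5-C2 break. The cyano group passes from C5 to N7, and H7 passes from N7 to C5. The reacting atoms form a ring of four atoms at the transition state.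

Now follow the forecaster's reasoning. The forecaster reasoned that a concerted exchange through such a ring would be intrinsically difficult. It argued that the orbital phases of the two exchanging single bonds would be mismatched. The forecaster thought that the bond from the alkyl carbon to the cyano carbon would be a strong one to break. The forecaster guessed a figure for the barrier on those grounds. The forecaster judged that the exchange would be close to neutral in energy, trading one carbon-carbon and one nitrogen-hydrogen bond for one carbon-hydrogen and one carbon-nitrogen bond. The transition state should then sit roughly midway between the two sides. The forecaster expected N7-H7 to be moderately elongated there and C5-C2 to be stretched well beyond its normal length.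

With that in hand, we can turn to the calculation, and the energy comes next. The level is ωB97M-V/def2-TZVP//B3LYP-D3(BJ)/def2-SVP in the gas phase and the energies are given in electronic energy, unless something else is named; a barrier is counted from the separated molecules. For the exchange as a whole, the calculation has a reaction energy in electronic energy between the separate, relaxed molecules of the two sides at ωB97M-V/def2-TZVP//B3LYP-D3(BJ)/def2-SVP in the gas phase that comes to 6.3 kcal/mol. At this level, the exchange lies further uphill than the forecaster's guess of close to neutral. How high is the pass between the two sides? On the geometries optimised at B3LYP-D3(BJ)/def2-SVP, the saddle point's and those of the minima on both sides, the barrier in electronic energy above the separated molecules in the gas phase comes to 83.6 kcal/mol at B3LYP-D3(BJ)/def2-SVP, 92.9 kcal/mol at M06-2X/def2-TZVP and 93.2 kcal/mol at ωB97M-V/def2-TZVP. The blind forecast of 74.0 kcal/mol for the barrier in electronic energy above the separated molecules at ωB97M-V/def2-TZVP//B3LYP-D3(BJ)/def2-SVP in the gas phase came out 19.2 kcal/mol too low.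

Where does that climb go? The electronic distortion energy of partner A at B3LYP-D3(BJ)/def2-SVP in the gas phase, 27.8 kcal/mol, is smaller than that of partner B, 70.9 kcal/mol. The partners meet with an electronic interaction energy of -15.0 kcal/mol between the two distorted partners at the transition state at B3LYP-D3(BJ)/def2-SVP in the gas phase.

Then the geometry, one breaking bond at a time. The saddle point has a single imaginary frequency of 1678i cm-1. The path opens with an N7-H7 distance of 1.02 Å at the reactant end of the path and reaches an N7-H7 distance of 1.21 Å at the transition state. The forecast of 1.35 Å for N7-H7 came out 0.14 Å too long. The other breaking bond runs from a C5-C2 distance of 1.46 Å at the reactant end of the path to a C5-C2 distance of 2.10 Å at the transition state. The forecast of 2.10 Å for C5-C2 came out exactly right, which counts as a hit. At the transition state the two new bonds show a C5-H7 distance of 1.59 Å and a C2-N7 distance of 1.47 Å.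

Which atoms move in the mode that crosses the saddle? C5-H7 makes up 66% of the stretching of the four forming and breaking bonds in the imaginary mode, and N7-H7 makes up 34% of the stretching of the four forming and breaking bonds in the imaginary mode.

What remains is the electrons, and how far each bond has come. For both questions, bond orders are Wiberg bond orders in the IAO basis and charges are IAO charges, at B3LYP-D3(BJ)/def2-SVP. Partner A has given up 0.49 e of charge at the transition state, and partner B has taken up 0.49 e of charge at the transition state. On the orbital side, the gap from the HOMO of partner A to the LUMO of partner B at B3LYP-D3(BJ)/def2-SVP, 7.1 eV, is smaller than the gap from the HOMO of partner B to the LUMO of partner A at B3LYP-D3(BJ)/def2-SVP, 10.3 eV. Now the bonds, one pair at a time. C2-N7 has made 75% of its change in bond order at the transition state, and C5-H7 has made 28% of its change in bond order. C5-C2 has made 66% of its change in bond order, and N7-H7 has made 43% of its change in bond order. Along the path the bonds change in one stage. The four forming and breaking bonds have made 53% of their change in bond order on average at the transition state. On the place of the saddle point along the path, the blind forecast that the transition state would be central holds: the transition state is central.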